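Which bonds change in this reaction, and what do I make of its barrier?

Take the drawing first. Two groups sit on the reacting atoms in `COc1cccc(-[n:7]2[n:9][c:5](C)[o:6][c:4]2=O)c1>>COc1cccc([N-:7][N+:9]#[C:5]C)c1.O=[C:4]=[O:6]`: a methoxyphenyl group on N7, with the methoxy group meta to that nitrogen, and a methyl group on C5. The step drawn here, read from left to right, is a loss of carbon dioxide from a 1,3,4-oxadiazol-2(3H)-one to a nitrile imine.

Now read the starting molecule atom by atom. It contains a five-membered ring, and walking round it from N7 you meet N9, C5, O6 and C4, and then N7 again. C4 bears an oxygen outside the ring, which makes it a carbonyl carbon with N7 and O6 as its two ring neighbours. O6 is the ring oxygen, bonded to C4 and C5. C5 bears the methyl group and is double-bonded to N9. N7 bears no hydrogen: its three neighbours are the carbon of the methoxyphenyl group, N9 and C4. N9 has only two neighbours, N7 and C5.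

Two bonds of the ring break: C5-O6 and N7-C4. These two cuts lie on either side of the pair C4 and O6, so the ring comes apart into two pieces, and one molecule on the left gives two on the right. No hydrogen changes place anywhere in the drawing.

The small piece is `O=[C:4]=[O:6]`: C4-O6 rises to a double bond, and C4 now bears two doubly bonded oxygens. The large piece is the open chain `C[C:5]#[N+:9][N-:7]c1cccc(OC)c1`: C5-N9 rises to a triple bond, N9 bears a formal positive charge, and N7 bears a formal negative charge and keeps the methoxyphenyl group.

B3LYP-D3(BJ)/def2-SVP for energies, geometries and harmonic frequencies alike, an ideal gas at 298.15 K and 1 atm; in this class one molecule passes through the saddle point, and barriers count from the reactant at its lowest located minimum. From electronic to Gibbs free energy a barrier adds three changes: zero-point energy, thermal enthalpy, and entropy times minus the temperature. The barrier goes from 53.9 kcal/mol in electronic energy to 48.3 kcal/mol in free energy: by -5.6 kcal/mol. One molecule keeps its translation and nearly all its rotation: the entropy term alone comes to -2.9 kcal/mol. Four in five of 83 counted reactions of the class show a correction from -5.7 kcal/mol to -4.2 kcal/mol, median -5.0 kcal/mol; here it lies inside that range. What to try on a further reaction of the class: take off 5.0 kcal/mol, allow a margin of 0.8 kcal/mol; at least four cases in five stayed inside that. For this reaction the median correction gives 48.9 kcal/mol, the computed barrier 48.3 kcal/mol: a gap of 0.6 kcal/mol, inside the margin.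

How often such an estimate holds was counted on some computed cases of the class; for further cases it may hold less often.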